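In the reaction as drawn, `C/[N+:1]([O-:2])=[CH:8]/C1CC1.NC(=O)[CH:6]=[CH2:5]>>C[N:1]1[O:2][CH2:5][C@@H:6](C(N)=O)[C@@H:8]1C1CC1`, a methyl group sits on N1, a cyclopropyl group and one hydrogen sit on C8, C6 of the alkene bears a carbamoyl group and one hydrogen, and C5 is an unsubstituted methylene end.

The step drawn here, read from left to right, is a 1,3-dipolar cycloaddition of a nitrone to an alkene.

In the nitrone, N1 carries the formal positive charge, O2 carries the formal negative charge, and a double bond joins N1 to C8. The alkene contributes the double bond C6-C5, and the carbamoyl group on C6 consists of a carbonyl carbon bonded to an oxygen and an amino group. Two bonds form in the same step: C8-C6 joins the carbon end of the nitrone to the substituted alkene carbon, and O2-C5 joins the nitrone oxygen to the methylene end. C8-N1 drops to a single bond, and C6-C5 drops to a single bond. At the saddle point the reacting atoms form a ring of five atoms; the transition state is endo, with carbamoyl as the reference group, and the carbonyl of that group is s-cis to the C6-C5 double bond. New in the product is an uncharged saturated ring through N1, O2, C5, C6 and C8, in which C5 is a methylene bonded to O2, while C6 and C8 are ring carbons with drawn stereochemistry.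

One level throughout, B3LYP-D3(BJ)/def2-SVP, geometries and harmonic frequencies included; 298.15 K, ideal gases at 1 atm each; in this class two molecules meet at the saddle point; each barrier is taken from the separated molecules. Zero-point energy, thermal enthalpy and entropy all change on the way up; the first two changes, and minus the temperature times the third, make the electronic barrier a free energy of activation. A correction of +16.0 kcal/mol leads from this step's barrier of 2.0 kcal/mol in electronic energy to 18.0 kcal/mol in free energy. Taken alone the entropy term amounts to +14.9 kcal/mol; joining two freely moving molecules into one unit at the saddle point trades translation and rotation for vibration. 318 steps counted for the class: a median correction of +14.6 kcal/mol, four in five between +13.6 kcal/mol and +15.5 kcal/mol; this step's correction lies over that range. With only the electronic barrier of a further step in hand: add 14.6 kcal/mol, keep 1.0 kcal/mol as margin; at least four of five counted steps lay inside. 2.0 kcal/mol plus 14.6 kcal/mol makes 16.6 kcal/mol; computed: 18.0 kcal/mol; the gap, 1.4 kcal/mol, lies outside the margin.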